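Which bonds have to be made and broken in `[CH:3]#[N+:6][NH-:2].C[C:4](C)=[CH:8]C=O>>C[C:4]1(C)[CH:3]=[N:6][NH:2][C@H:8]1C=O`, and what barrier does this step carry? The step drawn here, read from left to right, is a 1,3-dipolar cycloaddition of a nitrile imine to an alkene. Two bonds form, C3-C4 and N2-C8. C3-N6 drops from a triple to a double bond, C4-C8 drops to a single bond, and no atom leaves its partner. In `[CH:3]#[N+:6][NH-:2]` the chain runs from C3, which bears one hydrogen, through N6, with its positive formal charge, to N2, which bears one hydrogen and the negative formal charge. In `C[C:4](C)=[CH:8]C=O` C4 carries two methyl groups, and C8 carries one hydrogen and a formyl group. The product `C[C:4]1(C)[CH:3]=[N:6][NH:2][C@H:8]1C=O` is a five-membered ring of C3, C4, C8, N2 and N6, without formal charges, with both methyl groups on C4, the formyl group on C8 and a drawn stereocentre at C8. Barriers are told in electronic energy, at B3LYP-D3(BJ)/def2-SVP; a barrier is counted from the separated molecules; no structure was relaxed in a solvent model: each such model acts on the gas-phase geometries as they are. This step's barrier stands at 2.7 kcal/mol in the gas phase and at 3.9 kcal/mol in a conductor-like polarizable continuum model of acetonitrile; that makes a shift of +1.2 kcal/mol. Across the 217 steps counted in this class, the barrier shifts by a median of +2.2 kcal/mol, in eight of ten steps by +1.4 kcal/mol to +3.0 kcal/mol; this step is one of the counted; it lies below that span. If a further step of this class is in question, the barrier in the gas phase plus 2.2 kcal/mol serves as the estimate of the one in the conductor-like model of acetonitrile; that estimate has a margin of 0.8 kcal/mol (so far does the span reach from its median); the margin tells how well the one medium's barrier can stand in for the other's, nothing on the continuum model's accuracy. Worked through for this step, 2.7 kcal/mol plus 2.2 kcal/mol equals 4.9 kcal/mol, beside 3.9 kcal/mol computed in the conductor-like model of acetonitrile, a distance of 1.0 kcal/mol, outside the margin; the barrier in the gas phase, left as it is, lies 1.2 kcal/mol from the value computed in the conductor-like model of acetonitrile.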